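`O=[C:9]=[CH:8]Br.O=[C:1]=[CH:7]C(F)(F)F`

Bromine sits on C8 of the ketene `O=[C:9]=[CH:8]Br`, and a trifluoromethyl group sits on C7 of the ketene `O=[C:1]=[CH:7]C(F)(F)F`. The product side holds one molecule, `O=[C:9]1[C@@H:8](Br)[C:1](=O)[C@H:7]1C(F)(F)F`. As drawn, from left to right, this step is a [2+2] cycloaddition of two ketenes to a cyclobutane-1,3-dione.

Which atoms react? In each ketene a substituted carbon is double-bonded to a carbonyl carbon: C8 to C9 in the ketene that bears bromine, C7 to C1 in the one that bears the trifluoromethyl group. These four carbons carry every change of bond in the drawing.

Which bonds are new on the product side? C8-C1 forms, joining the carbon with the bromine to the carbonyl carbon of the other ketene. C9-C7 forms, joining the carbonyl carbon of the bromine-bearing ketene to the carbon with the trifluoromethyl group.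

Which bonds are gone? As drawn, no bond breaks outright. C8-C9 drops to a single bond, and C7-C1 drops to a single bond.

What ring results? The ring has four atoms. It runs C9, C8, C1, C7 and closes at C9, with carbonyl carbons and substituted carbons alternating.

Does the drawing define any stereocentres? C8 and C7 are stereocentres in the product, each with its configuration drawn; the two ketenes have none.

Energies, geometries and harmonic frequencies alike come from B3LYP-D3(BJ)/def2-SVP, gas phase; in this class two molecules become one; both reaction energies are taken between the separate, relaxed molecules of the two sides, the reactant side's energy being taken off the product side's. For this step the calculation gives a reaction energy of -27.7 kcal/mol in electronic energy and of -24.5 kcal/mol with zero-point energy: its correction is +3.2 kcal/mol. The correction is a change in zero-point energy, the energy that every vibration keeps even at absolute zero: two molecules end as one, so free motion has turned into further vibrations, and the product side holds more zero-point energy. Across all classes, over 22,029 computed steps in which two molecules become one (none larger than 28 non-hydrogen atoms), +4.5 kcal/mol is the median correction, and from +3.4 kcal/mol to +5.6 kcal/mol lie four in five; so a step of no known class is estimated by its electronic reaction energy plus 4.5 kcal/mol, with 1.1 kcal/mol as the margin. That count is mostly of cycloadditions, though, and a whole class of any kind can lie outside its margin. Counting this class alone, 52 steps give a median correction of +3.4 kcal/mol, four in five between +3.2 kcal/mol and +3.7 kcal/mol; the step told here stands at the lower end of that range. Knowing the class sharpens the estimate: add 3.4 kcal/mol to the electronic reaction energy of a further step to reach the one with zero-point energy, margin 0.3 kcal/mol, as far as that range reaches from the median; what the margin covers is the correction's spread, not the error of a reaction energy. For this step the count of molecules alone leads to -23.2 kcal/mol, the calculation to -24.5 kcal/mol: a gap of 1.3 kcal/mol, outside the count's margin of 1.1 kcal/mol. With the class's median instead, -27.7 kcal/mol plus 3.4 kcal/mol makes -24.3 kcal/mol, 0.2 kcal/mol away from the computed -24.5 kcal/mol, inside the class's margin of 0.3 kcal/mol; here the class's rule comes nearer.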